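How high is the barrier of this step, and how far does that number differ from one level of theory to another?

Begin with the bonds in `CC(=O)O/[CH:9]=[CH:6]/[CH:1]=[CH2:2].N#C[C:4](C#N)=[CH2:7]>>CC(=O)O[C@@H:9]1[CH:6]=[CH:1][CH2:2][C:4](C#N)(C#N)[CH2:7]1`: C2-C4 forms and C9-C7 forms. The drawing shows further changes along the chain and in the alkene partner: C2-C1 drops to a single bond, C6-C9 drops to a single bond, C4-C7 drops to a single bond, and C1-C6 rises to a double bond. Now look at what the carbons carry. The acetate oxygen stands on C9, the two cyano groups stand on C4, and C2 and C7 are methylene ends. In the drawn product, C9, C6, C1, C2, C4 and C7 make up a six-membered ring.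

The step drawn here, read from left to right, is a Diels-Alder reaction.

At the saddle point, the reacting atoms form a ring of six atoms. That saddle point and the minima on both sides were optimised at B3LYP-D3(BJ)/def2-SVP, and every other level here is a single point on those geometries.

So your question divides into smaller ones. How high does the saddle point stand? Where does the product side lie? What does each of the other levels give for those two quantities? We need a convention before any energy appears. The setting, unless another is named: electronic energy, B3LYP-D3(BJ)/def2-SVP, the gas phase, with a barrier measured from the separated molecules.

Start with the level of the geometries. The calculation arrives at a barrier that comes to 7.8 kcal/mol in electronic energy above the separated molecules at B3LYP-D3(BJ)/def2-SVP in the gas phase. For the two sides of the step, the computed result is a reaction energy that comes to -42.5 kcal/mol in electronic energy between the separate, relaxed molecules of the two sides at B3LYP-D3(BJ)/def2-SVP in the gas phase.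

Now take the other levels one at a time, beginning with the one that keeps the basis set of the optimisation. The single point at B3LYP/def2-SVP yields a barrier that comes to 18.1 kcal/mol in electronic energy above the separated molecules at B3LYP/def2-SVP//B3LYP-D3(BJ)/def2-SVP in the gas phase. Set that beside the starting value. With B3LYP-D3(BJ)/def2-SVP as the reference, B3LYP/def2-SVP//B3LYP-D3(BJ)/def2-SVP gives a barrier, counted from the separated molecules, that is 10.3 kcal/mol higher, in electronic energy in the gas phase. The two sides of the step come out with a reaction energy that comes to -31.9 kcal/mol in electronic energy between the separate, relaxed molecules of the two sides at B3LYP/def2-SVP//B3LYP-D3(BJ)/def2-SVP in the gas phase.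

Two levels remain, and they share a basis set of their own. The single point at M06-2X/def2-TZVP has a barrier that comes to 13.2 kcal/mol in electronic energy above the separated molecules at M06-2X/def2-TZVP//B3LYP-D3(BJ)/def2-SVP in the gas phase. Again we place it beside the starting value. With B3LYP-D3(BJ)/def2-SVP as the reference, M06-2X/def2-TZVP//B3LYP-D3(BJ)/def2-SVP gives a barrier, counted from the separated molecules, that is 5.4 kcal/mol higher, in electronic energy in the gas phase. The step itself then carries a reaction energy that comes to -43.4 kcal/mol in electronic energy between the separate, relaxed molecules of the two sides at M06-2X/def2-TZVP//B3LYP-D3(BJ)/def2-SVP in the gas phase.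

The last single point has a barrier that comes to 8.1 kcal/mol in electronic energy above the separated molecules at PBE0-D3(BJ)/def2-TZVP//B3LYP-D3(BJ)/def2-SVP in the gas phase. The two sides of the step are separated by a reaction energy that comes to -46.6 kcal/mol in electronic energy between the separate, relaxed molecules of the two sides at PBE0-D3(BJ)/def2-TZVP//B3LYP-D3(BJ)/def2-SVP in the gas phase. One comparison is left to make, with the starting value. With B3LYP-D3(BJ)/def2-SVP as the reference, PBE0-D3(BJ)/def2-TZVP//B3LYP-D3(BJ)/def2-SVP moves the barrier, counted from the separated molecules, by no more than 0.3 kcal/mol, in electronic energy in the gas phase: the two values count as about the same.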